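Notes to self on the fragmentation of `C=[CH:2][C:3](C)(C)[O:5][OH:4]`. Start with what sits where. C3 is a quaternary carbon: it carries two methyl groups, the vinyl group through C2, and the hydroperoxide group through O5. O5 is bonded to O4, and O4 holds H4. C2 is the inner carbon of the vinyl group, doubly bonded to a terminal methylene end.

The whole step is `C=[CH:2][C:3](C)(C)[O:5][OH:4]>>C[C:3](C)=[O+:5][O-:4].C=[CH2:2]`. Reading the two sides against each other, H4 changes its partner: O4-H4 breaks and C2-H4 forms. The link from the vinyl group to the quaternary centre goes as well: C3-C2 breaks. What stays on C3 are the two methyl groups and O5, and C3-O5 rises to a double bond. The products are `C[C:3](C)=[O+:5][O-:4]`, drawn with a positive formal charge on O5 and a negative one on O4, and ethene, `C=C`. So a neutral molecule with no formal charges is cut into a small alkene and a fragment that is drawn with separated charges, while the oxygen-oxygen bond stays in place on both sides.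

The saddle point and the minima on both sides of it were optimised at B3LYP-D3(BJ)/def2-SVP in the gas phase. Every other level below is a single point on those structures.

Questions I want answered from this. How high is the barrier at the level of the optimisation? What does each other level give for the same saddle point? How much of the number belongs to the dispersion term? And what is the energy difference between the two ends of the path?

Convention before any energy: unless something else is named, an energy here is an electronic energy at B3LYP-D3(BJ)/def2-SVP in the gas phase, and a barrier is counted from the minimum at the reactant end of the path.

Barriers, taking the levels one after another: keeping the structures of the saddle point and of the minima on both sides as B3LYP-D3(BJ)/def2-SVP gave them, the barrier in electronic energy above the minimum at the reactant end of the path in the gas phase is 55.5 kcal/mol at B3LYP-D3(BJ)/def2-SVP, 55.7 kcal/mol at B3LYP/def2-SVP, 64.9 kcal/mol at M06-2X/def2-TZVP and 63.8 kcal/mol at ωB97M-V/def2-TZVP.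

Now the reaction energies, in the same order. The level of the optimisation yields a reaction energy of 34.7 kcal/mol in electronic energy between the minima at the two ends of the path at B3LYP-D3(BJ)/def2-SVP in the gas phase. With the dispersion term taken out there is a reaction energy of 32.7 kcal/mol in electronic energy between the minima at the two ends of the path at B3LYP/def2-SVP//B3LYP-D3(BJ)/def2-SVP in the gas phase. The next single point has a reaction energy of 39.9 kcal/mol in electronic energy between the minima at the two ends of the path at M06-2X/def2-TZVP//B3LYP-D3(BJ)/def2-SVP in the gas phase. The remaining one comes with a reaction energy of 38.6 kcal/mol in electronic energy between the minima at the two ends of the path at ωB97M-V/def2-TZVP//B3LYP-D3(BJ)/def2-SVP in the gas phase.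

Then the shifts of the barrier against the level of the optimisation. On the dispersion term: at B3LYP-D3(BJ)/def2-SVP, in electronic energy, the D3(BJ) dispersion term moves the barrier, counted from the minimum at the reactant end of the path, by 0.2 kcal/mol, which counts as about the same. For the next level, going from B3LYP-D3(BJ)/def2-SVP to M06-2X/def2-TZVP//B3LYP-D3(BJ)/def2-SVP, in electronic energy in the gas phase, raises the barrier, counted from the minimum at the reactant end of the path, by 9.4 kcal/mol. For the remaining one, going from B3LYP-D3(BJ)/def2-SVP to ωB97M-V/def2-TZVP//B3LYP-D3(BJ)/def2-SVP, in electronic energy in the gas phase, raises the barrier, counted from the minimum at the reactant end of the path, by 8.3 kcal/mol.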